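Student: When this ring gives up its two nitrogen atoms, which bonds change, and how high is the barrier on the way?

Tutor: Let us take it slowly and begin at the reactant end of the path, with the ring as drawn. The whole step reads `CO[C:5]1=[C:6](OC(C)C)[CH2:1][N:8]=[N:7][CH2:4]1>>CO[C:5]([C:6](OC(C)C)=[CH2:1])=[CH2:4].[N:8]#[N:7]`. As drawn, from left to right, this step is a retro-Diels-Alder loss of dinitrogen from a 3,6-dihydropyridazine to a diene.

Take the left side atom by atom. The ring has six members: going round, they are C5, C6, C1, N8, N7 and C4. C5 and C6 share the carbon-carbon double bond. C5 carries a methoxy group and C6 an isopropoxy group. C1 and C4 are methylene carbons, and each is bonded to one nitrogen: C1 to N8, C4 to N7. N7 and N8 are joined by a double bond.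

Now the right side. Dinitrogen stands apart, with N7 and N8 joined by a triple bond. The other product is an open chain of four carbons, C1, C6, C5 and C4, with methylene ends at C1 and C4, and the two oxygen groups stay on C6 and C5. Set the two sides next to each other and you can read off the changes. C1-N8 and C4-N7 break. C1-C6 is single on the left and double on the right, and the same holds for C5-C4. C6-C5 is double on the left and single on the right.

The drawing stops there, and the path between the two sides comes from the calculation. The level is B3LYP-D3(BJ)/def2-SVP in the gas phase, the energies are given in electronic energy and a barrier is counted from the minimum at the reactant end of the path, unless something else is named. Bond orders are Wiberg bond orders in the IAO basis. The path runs in one stage.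

Look at the two bonds that break, C1-N8 and C4-N7. 25% into the stretch of the path in which the bonds change, the electronic energy at B3LYP-D3(BJ)/def2-SVP in the gas phase stands at 11.0 kcal/mol above the minimum at the reactant end of the path; C1-N8 is 1.79 Å long (bond order 0.65), C4-N7 is 1.79 Å long (0.66).

Where does the transition state lie? 29% of the stretch of the path in which the bonds change lies before the transition state. The saddle point gives a barrier that comes to 11.4 kcal/mol in electronic energy above the minimum at the reactant end of the path at B3LYP-D3(BJ)/def2-SVP in the gas phase. A second level gives a barrier that comes to 14.1 kcal/mol in electronic energy above the minimum at the reactant end of the path at ωB97M-V/def2-TZVP//B3LYP-D3(BJ)/def2-SVP in the gas phase.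

How far have the two breaking bonds come at that saddle point? Early or late is judged here by the bond orders: on average the two breaking bonds have come 39% of their way at the transition state (early under 40%, late over 60%), which makes it early; the place on the way, in per cent of the stretch, is a second measure.

And do C1-N8 and C4-N7 change together or one after the other? Along the path C1-N8 and C4-N7 change together. C1-N8 has made half of its change by 36% of the stretch of the path in which the bonds change, and C4-N7 has made half of its change by 37% of that stretch.

Return now to C1-N8 and C4-N7. 76% into the stretch of the path in which the bonds change, the electronic energy at B3LYP-D3(BJ)/def2-SVP in the gas phase stands at 12.4 kcal/mol below the minimum at the reactant end of the path; C1-N8 is 2.31 Å long (bond order 0.11), C4-N7 is 2.32 Å long (0.11). The path goes on beyond the point at 76% of that stretch: the energy there is still 23.5 kcal/mol above the minimum at the product end of the path. Over the whole step, the calculation gives a reaction energy of -35.9 kcal/mol in electronic energy between the minima at the two ends of the path at B3LYP-D3(BJ)/def2-SVP in the gas phase. This step's reaction energy is better taken from ωB97M-V/def2-TZVP, which on the same geometries gives -41.2 kcal/mol.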